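I start from what the forecaster could see. It had the two drawn structures, the list of bonds that change, the level and the medium. It had no energy, no length and no bond order from the calculation. I put myself in the same seat and read the structures.

The reactant is `O[C:8](NCC[CH3:2])=[O:6]`. A propyl chain hangs on nitrogen. The nitrogen is joined to C8, and C8 carries a hydroxyl group and the carbonyl oxygen O6. At the open end of the chain stands C2, a methyl carbon with H2 on it. The product is `O[C:8]1([OH:6])NCC[CH2:2]1`. There C2 is joined to C8, so a ring of five atoms has closed. The former H2 now stands on O6, so C8 bears two hydroxyl groups. I write down the bond changes. C8-C2 forms. O6-H2 forms. C2-H2 breaks. C8-O6 drops to a single bond. The reacting atoms C2, H2, O6 and C8 make up a ring of four atoms.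

Now the forecast. The forecaster reasoned that nothing next to C2 would help it give up H2. It thought of that hydrogen as sitting in a strong and nonpolar bond. It reasoned that the hydroxyl and amino groups on C8 would make this carbon a poor target for an attacking carbon. It thought that the cyclic arrangement would deny the hydrogen a linear transfer. The forecaster concluded that the barrier should be very high. The forecaster judged the product to be above the reactant in energy, because it thought that a strong carbonyl group would be given up. From there it expected a late transition state that would look like the product. The new carbon-carbon bond should then already be substantially formed. H2 should be past the midpoint of its way to O6, so the forecaster expected a short oxygen-hydrogen distance.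

I turn to the calculation and take the geometry before anything else. At the saddle point I find a C8-C2 distance of 2.40 Å at the transition state. On this ring-closing contact, the forecast of 2.15 Å for C8-C2 is 0.25 Å shorter than the calculated value. The hydrogen comes next, and the optimised structure has an O6-H2 distance of 1.09 Å. The forecast of 1.30 Å for O6-H2 is 0.21 Å longer than the calculated value. For the bond that gives H2 away, the same structure shows a C2-H2 distance of 1.67 Å.

How far have the bonds come? A convention is needed here: the bond orders are of Wiberg's kind, in the IAO basis and the charges are IAO charges, at B3LYP-D3(BJ)/def2-SVP. By that count, C8-C2 has covered 24% of the way to its product bond order at the transition state, and O6-H2 has covered 61% of the way to its product bond order. For the breaking bond, C2-H2 has covered 74% of the way to its product bond order. Over all of them, the three forming and breaking bonds have made 53% of their change in bond order on average. As to where the saddle point lies along the way, the blind forecast that the transition state would be late does not hold: the saddle point is central.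

What moves at the top? The structure has a single imaginary frequency of 1550i cm-1. Within that motion, of the stretching of the three forming and breaking bonds in the imaginary mode, C2-H2 makes up 65%, and of the stretching of the three forming and breaking bonds in the imaginary mode, O6-H2 makes up 34%.

The height remains. I fix the convention once: barriers are counted from the minimum at the reactant end of the path; unless something else is named they are given in electronic energy, in the gas phase, at M06-2X/def2-TZVP//B3LYP-D3(BJ)/def2-SVP. The climb from `CCCNC(=O)O` comes out as a barrier in electronic energy above the minimum at the reactant end of the path at M06-2X/def2-TZVP//B3LYP-D3(BJ)/def2-SVP in the gas phase that comes to 85.5 kcal/mol. Set against that number, the blind forecast of 82.0 kcal/mol for the barrier in electronic energy above the minimum at the reactant end of the path at M06-2X/def2-TZVP//B3LYP-D3(BJ)/def2-SVP in the gas phase lies 3.5 kcal/mol under the calculated value.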